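`[H]/N=[CH:7]/[C:3](=C)[CH2:6][NH2:1]`

Let us start with the ring of six atoms in which everything happens: N1, H1, H7, C7, C3 and C6. We draw the reactant as `[H]/N=[CH:7]/[C:3](=C)[CH2:6][NH2:1]`. Going round, N1 carries H1, N1 is bonded to the methylene carbon C6, C6 is bonded to C3, C3 is bonded to the imine carbon C7, and C7 carries H7. The ring closes through the gap between H1 and H7, which are not bonded in the reactant.

Now the products: `[NH:1]=[CH2:6]`, `C=[C:3]=[C:7]=N` and `[H][H]`. Reading one side against the other, one bond forms, H1-H7. Three bonds break: C7-H7, N1-H1 and C6-C3. In the drawings C6-N1 rises to a double bond, and C3-C7 rises to a double bond as well. One molecule goes to three fragments in a single step.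

What do we want to know? Where on the path does the transition state lie? How high is it? Do the four bonds that form or break change in one stage or in several? And where do the two hydrogens stand relative to each other along the way?

Two conventions go on the board. For the bonds, by bond order is meant the Wiberg bond order in the IAO basis, by charge the IAO charge. For the energies, the level is B3LYP-D3(BJ)/def2-SVP in the gas phase and the energies are given in electronic energy, unless something else is named; a barrier is counted from the minimum at the reactant end of the path.

We begin at the reactant end and look at the gap between the two hydrogens and at the carbon-carbon link: at 2% of the stretch of the path in which the bonds change the electronic energy at B3LYP-D3(BJ)/def2-SVP in the gas phase is 38.4 kcal/mol above the minimum at the reactant end of the path, with H1-H7 at 1.72 Å (bond order 0.01), C7-H7 at 1.11 Å (0.91), C6-C3 at 1.92 Å (0.85), N1-H1 at 1.03 Å (0.91).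

Next we ask about the shape of the whole path. In the calculation, along the path the bonds change in one stage. As for the saddle point, the transition state comes at 51% of the stretch of the path in which the bonds change, and judged by how far the bond changes have come, the transition state is late.

How do the individual bonds compare there? For the new bond and the carbon-carbon link, at the transition state, H1-H7 and C6-C3 are about equally far along. For the two bonds at H1, at the transition state, N1-H1 and H1-H7 are about equally far along. For the two bonds at the carbon skeleton, at the transition state, C6-C3 is less advanced than C7-H7.

Now the height. The top of the path corresponds to a barrier in electronic energy above the minimum at the reactant end of the path at B3LYP-D3(BJ)/def2-SVP in the gas phase that comes to 104.3 kcal/mol. On the same geometries, the second method yields a barrier in electronic energy above the minimum at the reactant end of the path at ωB97M-V/def2-TZVP//B3LYP-D3(BJ)/def2-SVP in the gas phase that comes to 115.8 kcal/mol.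

Finally we move past the saddle point toward the three fragments, and look at what the hydrogen pair has become and at how the two heavy-atom pieces stand to each other: at 74% of the stretch of the path in which the bonds change the electronic energy at B3LYP-D3(BJ)/def2-SVP in the gas phase is 97.7 kcal/mol above the minimum at the reactant end of the path, with H1-H7 at 0.76 Å (bond order 0.89), C7-H7 at 2.23 Å (0.03), C6-C3 at 2.28 Å (0.17), N1-H1 at 1.80 Å (0.09).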